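`F[C:4](=[CH2:8])[CH:2]=[O:3].CCO[CH:7]=[CH2:5]>>CCO[C@@H:7]1[CH2:8][C:4](F)=[CH:2][O:3][CH2:5]1`

`Cl[C:4](=[CH2:8])[CH:2]=[O:3].CCO[CH:7]=[CH2:5]>>CCO[C@H:7]1[CH2:8][C:4](Cl)=[CH:2][O:3][CH2:5]1`

Each of the two reactions drawn here, read from left to right, is a hetero-Diels-Alder reaction of a heterodiene with an alkene.

What stays the same in both is the alkene and the way the atoms join up. The alkene is ethyl vinyl ether, with an ethoxy group on C7 and a plain methylene end at C5. The other molecule in each member is a small unsaturated aldehyde with the chain C8, C4, C2, O3: a methylene end, two double bonds, the carbonyl oxygen. Two bonds form, C8-C7 and O3-C5, and they close the ring. Nothing comes off either molecule. C4-C2 rises to a double bond; C8-C4 drops to a single bond, C2-O3 drops to a single bond and C7-C5 drops to a single bond.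

The one group that is changed sits on C4: a fluorine atom in the fluoro member, a chlorine atom in the chloro member. C4 is in neither new bond; it stands directly next to C8, an atom that gains a new bond. Each product is a dihydropyran, a six-membered ring of C7, C8, C4, C2, O3 and C5 with one oxygen atom in it. The ethoxy group stays on C7 and the halogen stays on C4.

The barriers are given at B3LYP-D3(BJ)/def2-SVP, in the gas phase, all of them; both kinds of energy rest on the geometries computed at B3LYP-D3(BJ)/def2-SVP, and the harmonic frequencies are computed there too; two barriers that lie 1.0 kcal/mol or less apart count as too close to call; both members' barriers are counted from the separated molecules; for the free energies every molecule counts as an ideal gas at 1 atm and 298.15 K; the free energy, unlike the electronic energy, counts that two separate molecules give up free motion to reach one saddle point. The members are compared by their exo transition states, and the endo ones are left out.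

In electronic energy the calculation gives 26.8 kcal/mol for the fluoro member and 24.8 kcal/mol for the chloro member; between the two lies a gap of 2.0 kcal/mol, the chloro member being the lower.

For the fluoro member the barrier in free energy is 42.4 kcal/mol, for the chloro member it is 40.4 kcal/mol: the two lie 2.0 kcal/mol apart, and the chloro member has the lower barrier.

The fluoro member's barrier moves by +15.6 kcal/mol from electronic energy to free energy, the chloro member's by +15.6 kcal/mol: taken as the chloro member's barrier less the fluoro member's, the gap is -2.0 kcal/mol before the change and after, the same to the tenth.

Among 110 counted pairs that 138 reactions of the class form, a single barrier moves by a median of 14.5 kcal/mol, the gap of a pair by a median of 0.2 kcal/mol, signs left aside; eight of ten gaps stay within 0.4 kcal/mol; of the 65 pairs with a called gap in electronic energy the order is the same in free energy for 64, the other way round for none and too close to call for 1; the class's count takes in this pair too.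

Turning to a further pair of the class, the gap in free energy is usually found within 0.4 kcal/mol of the gap in electronic energy; a single barrier is another matter: its median move, 14.5 kcal/mol, is at least twice the gap's, 0.2 kcal/mol; the 0.4 kcal/mol comes from the spread of the gaps' moves and says nothing of the error of the harmonic treatment.

For this pair the gap's move is 0.0 kcal/mol: within the 0.4 kcal/mol that covers eight cases of ten; the pair's order holds: the chloro member has the lower barrier in electronic energy and in free energy.

How often such an estimate holds was counted on some computed cases of the class; for further cases it may hold less often.

The electronic barriers are better taken from ωB97M-V/def2-TZVP, which on the same geometries gives 34.8 kcal/mol for the fluoro member and 32.1 kcal/mol for the chloro member.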